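At the reactant end of the path, before any bond has started to change, the step is drawn as `[CH2:3]=[CH:2][CH:8]=[O:1].CCO[CH:9]=[CH2:7]>>CCO[C@H:9]1[O:1][CH:8]=[CH:2][CH2:3][CH2:7]1`. The step drawn here, read from left to right, is a hetero-Diels-Alder reaction of a heterodiene with an alkene.

What are the two molecules at that end? The heterodiene is `[CH2:3]=[CH:2][CH:8]=[O:1]`, a chain of four heavy atoms: C3, C2, C8 and O1. C3 is a methylene end, doubly bonded to C2. C2 carries one hydrogen and is singly bonded to C8. C8 is the aldehyde carbon, with one hydrogen and a double bond to O1. The alkene is `CCO[CH:9]=[CH2:7]`, an enol ether. C7 is its methylene end, doubly bonded to C9, and C9 carries one hydrogen and the oxygen of the ethoxy group. Neither molecule holds a ring as drawn.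

What do the reacting atoms bear? The ethoxy group on C9 is the one substituent on any of them. C7 stands next to that group's carbon, C9. The carbons of the heterodiene carry hydrogens alone, and O1 carries none. The ethyl chain of the ethoxy group has no labels, and none of its bonds changes.

Which bonds form? C3-C7 forms between the two methylene ends. O1-C9 forms between the aldehyde oxygen and the carbon that bears the ethoxy group.

Which bonds change their order? C2-C8 rises to a double bond. C3-C2 drops to a single bond, C8-O1 drops to a single bond, and C7-C9 drops to a single bond. Each reacting carbon keeps the hydrogens it had.

What stands at the other end of the path? The product is `CCO[C@H:9]1[O:1][CH:8]=[CH:2][CH2:3][CH2:7]1`, a six-membered ring that holds O1, C8, C2, C3, C7 and C9. C9 now carries two oxygens, the ethoxy oxygen and the ring oxygen O1, along with one hydrogen. O1 is bonded to C8 and C9. C8 and C2 share the one double bond of the ring, and C3 and C7 are its two methylene groups.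

What shape do the reacting atoms take between these ends? At the saddle point they form a ring of six atoms, and the shape is endo.

A bond's progress is the share made of its change in Wiberg bond order from end to end of the path; the energies, electronic, in the gas phase, at B3LYP-D3(BJ)/def2-SVP, count from the complex of the two partners. 13.5 kcal/mol up to the saddle point, -30.1 kcal/mol from end to end of the path. The saddle point has C3-C7 at 1.95 Å (bond order 0.53) and O1-C9 at 2.50 Å (bond order 0.15).

The 165 steps of its class, computed alike, have a median of 35% for how far the two forming bonds have come at the saddle point, and eight of ten lie between 28% and 42%; here it is 34% on the mean: this step lies inside that span. These steps split at their median reaction energy, -29.0 kcal/mol: the more downhill half has its saddle points at a median of 30%, the other half at 39%: in this class the bonds have come less far at the saddle points of the more downhill steps; this step is of the more downhill half. Three classes computed alike, in the order of their median reaction energies, each with that median and with the median of how far the bonds have come at its saddle points: 196 steps of the kind a retro-Diels-Alder loss of dinitrogen from the bicyclic adduct of an azine and an alkene: -35.2 kcal/mol, 39%; this step's own class, 165 steps: -29.0 kcal/mol, 35%; 90 steps of the kind a retro-Diels-Alder loss of an alkyne from a 7-oxanorbornadiene to a furan: +11.2 kcal/mol, 60%. Over the steps of this step's class the bond in C3-C7's place is the further along at the saddle point in 63 of every 100, the one in O1-C9's place in 0; in 37 the two are level or no call can be made; in this step C3-C7 is the further along. In this step's class the bonds have come within 7 points of the class's median in eight of ten or more of the steps: so much to allow for on a next step of the class; less far the more downhill that next step is.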